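In `Fc1cccc(-c2ccc[n:2]c2)c1.C[C:4](=[O:3])[O:8][OH:7]>>Fc1cccc(-c2ccc[n+:2]([O-:7])c2)c1.C[C:4]([OH:3])=[O:8]`, the reacting nitrogen N2 is a ring atom of a pyridine, bonded to two ring carbons that each carry one hydrogen, and the reacting oxygen O7 is bonded to O8 and to H7. As drawn, from left to right, this step is an oxidation of a pyridine at nitrogen to its N-oxide by a peracid. The pyridine `Fc1cccc(-c2ccc[n:2]c2)c1` is a six-membered ring with one nitrogen; its substituent, a phenyl ring with fluorine meta to the link between the rings, stands on the ring carbon one atom removed from N2. N2 itself bears no substituent and no formal charge. The peracid `C[C:4](=[O:3])[O:8][OH:7]` is peroxyacetic acid: C4 carries a methyl group, a double bond to O3 and a single bond to O8, and O8 is bonded to O7. Between reactants and products, O7 passes from O8 to N2: N2-O7 forms and O7-O8 breaks. H7 passes from O7 to O3: O7-H7 breaks and H7-O3 forms. At the carbon, C4-O3 drops to a single bond and O8-C4 rises to a double bond. The product `[O-:7][n+:2]1cccc(-c2cccc(F)c2)c1` carries a formal positive charge on N2 and a formal negative charge on O7, and the other product `CC(=O)O` is acetic acid. No structure was relaxed in a solvent model: each such model acts on the gas-phase geometries as they are; each barrier stands above the separated molecules; all barriers rest on electronic energies from B3LYP-D3(BJ)/def2-SVP. This step's barrier is 12.5 kcal/mol in the gas phase and 7.9 kcal/mol in a conductor-like polarizable continuum model of acetonitrile, a shift of -4.6 kcal/mol with the change of medium. In the class as counted, 56 steps, the same change of medium shifts the barrier by -4.6 kcal/mol in the median, and by -5.3 kcal/mol to -3.6 kcal/mol in eight of ten; this step belongs to those counted and lies within that span. With a further step of the class in view, take 4.6 kcal/mol off its barrier in the gas phase to estimate the one in the conductor-like model of acetonitrile; the margin that goes with the estimate is 1.0 kcal/mol, the span's greatest distance from the median; the margin tells how well the one medium's barrier can stand in for the other's, nothing on the continuum model's accuracy. For the step at hand, 12.5 kcal/mol less 4.6 kcal/mol gives 7.9 kcal/mol, the very value computed in the conductor-like model of acetonitrile, to the tenth; the barrier in the gas phase, left as it is, lies 4.6 kcal/mol from the value computed in the conductor-like model of acetonitrile.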